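In `C[C:7]1(C)[N:4]=[N:8][C:1](SC(F)(F)F)(SC(F)(F)F)[O:9]1>>C[C-:7](C)[O+:9]=[C:1](SC(F)(F)F)SC(F)(F)F.[N:4]#[N:8]` two bonds break, C1-N8 and N4-C7, and none is drawn as forming. The drawn ring has five atoms: C7, N4, N8, C1 and O9. C7 carries two methyl groups, and C1 carries two trifluoromethylthio groups. N4 and N8 are joined by a double bond in the ring and leave as dinitrogen, with a triple bond. The C1-O9 bond goes from single to double, and C7 and C1 both stay attached to O9, which bears the positive formal charge on the right-hand side, while C7 bears the negative one.

The step drawn here, read from left to right, is a loss of dinitrogen from a 2,5-dihydro-1,3,4-oxadiazole to a short-lived carbonyl ylide.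

How much energy does it take to reach the saddle point of this step? The saddle point and the minima on both sides were optimised at B3LYP-D3(BJ)/def2-SVP, and every other level in this text is a single point on those geometries. Unless something else is named, an energy here is an electronic energy at B3LYP-D3(BJ)/def2-SVP in the gas phase, and a barrier is counted from the reactant at its lowest located minimum. The calculation finds a barrier in electronic energy above the reactant at its lowest located minimum at B3LYP-D3(BJ)/def2-SVP in the gas phase that comes to 20.7 kcal/mol.

And what separates the two sides of the step? Here the step carries a reaction energy in electronic energy between the separate, relaxed molecules of the two sides at B3LYP-D3(BJ)/def2-SVP in the gas phase that comes to 11.5 kcal/mol.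

What does a new basis set do to these numbers while the functional stays? On those geometries the step has a barrier in electronic energy above the reactant at its lowest located minimum at B3LYP-D3(BJ)/def2-TZVP//B3LYP-D3(BJ)/def2-SVP in the gas phase that comes to 17.9 kcal/mol. For the two sides the same geometries yield a reaction energy in electronic energy between the separate, relaxed molecules of the two sides at B3LYP-D3(BJ)/def2-TZVP//B3LYP-D3(BJ)/def2-SVP in the gas phase that comes to 3.6 kcal/mol. In electronic energy in the gas phase, the change from B3LYP-D3(BJ)/def2-SVP to B3LYP-D3(BJ)/def2-TZVP//B3LYP-D3(BJ)/def2-SVP lowers the barrier, counted from the reactant at its lowest located minimum, by 2.8 kcal/mol.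

What happens when the basis set stays and the functional is exchanged? On the same geometries the step now has a barrier in electronic energy above the reactant at its lowest located minimum at PBE0-D3(BJ)/def2-SVP//B3LYP-D3(BJ)/def2-SVP in the gas phase that comes to 26.0 kcal/mol. The two sides are then separated by a reaction energy in electronic energy between the separate, relaxed molecules of the two sides at PBE0-D3(BJ)/def2-SVP//B3LYP-D3(BJ)/def2-SVP in the gas phase that comes to 18.3 kcal/mol. In electronic energy in the gas phase, the change from B3LYP-D3(BJ)/def2-SVP to PBE0-D3(BJ)/def2-SVP//B3LYP-D3(BJ)/def2-SVP raises the barrier, counted from the reactant at its lowest located minimum, by 5.3 kcal/mol.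

Two levels remain, and they share a basis set of their own. What does each of them give? On those geometries the first of the two yields a barrier in electronic energy above the reactant at its lowest located minimum at M06-2X/6-311+G(d,p)//B3LYP-D3(BJ)/def2-SVP in the gas phase that comes to 25.4 kcal/mol. Beside it stands a reaction energy in electronic energy between the separate, relaxed molecules of the two sides at M06-2X/6-311+G(d,p)//B3LYP-D3(BJ)/def2-SVP in the gas phase that comes to 12.9 kcal/mol. In electronic energy in the gas phase, the change from B3LYP-D3(BJ)/def2-SVP to M06-2X/6-311+G(d,p)//B3LYP-D3(BJ)/def2-SVP raises the barrier, counted from the reactant at its lowest located minimum, by 4.7 kcal/mol.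

On the same geometries the second of the two yields a barrier in electronic energy above the reactant at its lowest located minimum at ωB97X-D/6-311+G(d,p)//B3LYP-D3(BJ)/def2-SVP in the gas phase that comes to 27.3 kcal/mol. Beside it stands a reaction energy in electronic energy between the separate, relaxed molecules of the two sides at ωB97X-D/6-311+G(d,p)//B3LYP-D3(BJ)/def2-SVP in the gas phase that comes to 12.9 kcal/mol. In electronic energy in the gas phase, the change from B3LYP-D3(BJ)/def2-SVP to ωB97X-D/6-311+G(d,p)//B3LYP-D3(BJ)/def2-SVP raises the barrier, counted from the reactant at its lowest located minimum, by 6.6 kcal/mol.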